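Two bonds have to be made in `COC(=O)[N-:3]/[N+:2](C)=[N:1]/C.c1cc([C:5]#[CH:4])co1>>COC(=O)[N:3]1[N:2](C)[N:1](C)[CH:4]=[C:5]1c1ccoc1`: N1-C4 forms and N3-C5 forms, and no bond breaks outright. The left-hand molecule is an open chain of three nitrogens, N1, N2 and N3, with a formal positive charge on N2 and a formal negative charge on N3. As drawn, a double bond joins N1 and N2, and a single bond joins N2 and N3. N1 and N2 each carry a methyl group, and N3 carries a methoxycarbonyl group, bonded through its carbonyl carbon. The right-hand molecule is a furan with an alkyne on one ring carbon, and that ring carbon has no bond to the ring oxygen. C4 is the terminal alkyne carbon and carries one hydrogen. C5 is the inner alkyne carbon and is bonded directly to the furan ring. In the same step, N1-N2 drops to a single bond and C4-C5 drops to a double bond. The new ring of five atoms holds N1, N2, N3, C5 and C4, and the formal charges on N2 and N3 are gone.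

47 reactions that we have computed ourselves make up a card (a summary in numbers, counted over reactions of one class) of this reaction's class: each is, as drawn, a 1,3-dipolar cycloaddition of an azimine to an alkyne; all of them pair an azimine that bears methyl groups on its middle nitrogen and one end nitrogen and a group on the other, with a terminal alkyne; for each the path counted is the one that bonds the substituted carbon of the alkyne to the end nitrogen of the dipole that bears no methyl group; each holds 15 to 19 non-hydrogen atoms in all. At ωB97M-V/def2-TZVP//B3LYP-D3(BJ)/def2-SVP in the gas phase, all energies are electronic; a barrier counts from the separated molecules. On the card the middle eight tenths of the barriers run from 11.3 kcal/mol to 17.7 kcal/mol, around a median of 15.1 kcal/mol. The card checks itself: one member is left out and estimated by the median of the rest, and so each in turn; the mean miss is 2.4 kcal/mol, and for 51% of the members the estimate comes within two kcal/mol. Without this reaction in the count the card's median, its estimate, is 15.2 kcal/mol. Computed, this reaction's barrier comes to 11.1 kcal/mol. That lies under the lower end of the span of the card's middle eight tenths. The estimate stands 4.1 kcal/mol too high, which is larger than the 2.4 kcal/mol that the card errs by on the mean. At the saddle point, N1-C4 measures 1.96 Å to 2.06 Å in eight of ten of the card's reactions, 2.01 Å by the card's estimate and 2.04 Å in the calculation; N3-C5 measures 2.24 Å to 2.46 Å in eight of ten of the card's reactions, 2.33 Å by the card's estimate and 2.31 Å in the calculation. Of the two forming bonds, estimate and calculation have the same one as the longer: N3-C5.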